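`CC[c:6]1o[cH:9][cH:3][cH:2]1.N#C[C:8]#[C:7]C#N>>CC[C@:6]12O[C@H:9]([CH:3]=[CH:2]1)[C:7](C#N)=[C:8]2C#N`

`CS[c:6]1o[cH:9][cH:3][cH:2]1.N#C[C:8]#[C:7]C#N>>CS[C@@:6]12O[C@@H:9]([CH:3]=[CH:2]1)[C:7](C#N)=[C:8]2C#N`

The pair shown is made of two reactions of a single class: each time, from left to right as drawn, a Diels-Alder reaction with an alkyne as the dienophile.

The same alkyne stands on the left-hand side of the ethyl member and of the methylthio member, with a cyano group on each of C7 and C8. Beside it stands in each case a furan ring, its oxygen joined to C6 and C9, with C2 and C3 completing the ring. The right-hand side of each member is a single bicyclic molecule: a new six-membered carbon ring of C6, C2, C3, C9, C7 and C8, with the oxygen bridging C6 and C9. The right-hand side has two bonds that the left-hand side lacks, C6-C8 and C9-C7. No bond is gone as drawn. C6-C2 and C3-C9 drop to a single bond, C2-C3 rises to a double bond, and the triple bond C8-C7 becomes a double bond. The one group changed is the substituent on C6: an ethyl group in the ethyl member, and a methylthio group, attached through sulfur, in the methylthio member. On each side it sits on C6 itself, an atom whose bonds change, and on the right-hand side C6 is the bridgehead carrying the new bond C6-C8.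

The four numbers rest on the structures optimised at B3LYP-D3(BJ)/def2-SVP; either member's reaction energy is a difference between the separate, relaxed molecules of the two sides: right-hand side less left-hand side; what is compared throughout is the electronic reaction energy in the gas phase; reaction energies are ranked with their signs, the more negative being the lower, and not ranked at 1.0 kcal/mol or less apart.

At B3LYP-D3(BJ)/def2-SVP, -17.2 kcal/mol is computed as the reaction energy of the ethyl member, -16.0 kcal/mol as that of the methylthio member; the two differ by 1.2 kcal/mol, with the ethyl member the lower.

The ethyl member's reaction energy at ωB97M-V/def2-TZVP amounts to -23.9 kcal/mol, the methylthio member's to -22.4 kcal/mol: the ethyl member is lower in reaction energy by 1.5 kcal/mol.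

The difference, the methylthio member's reaction energy less the ethyl member's, is what a formal exchange would cost or give: the methylthio member's reaction forwards together with the ethyl member's backwards.

The shifts from B3LYP-D3(BJ)/def2-SVP to ωB97M-V/def2-TZVP are -6.7 kcal/mol (the ethyl member) and -6.4 kcal/mol (the methylthio member): the difference goes from +1.2 kcal/mol to +1.5 kcal/mol, a change of 0.3 kcal/mol.

In this class, where 112 pairs of 157 reactions are counted, this change of level shifts a reaction energy by 2.5 kcal/mol and the difference within a pair by 0.5 kcal/mol, median sizes; in eight pairs out of ten the difference changes by at most 1.4 kcal/mol; a lower member can be named at B3LYP-D3(BJ)/def2-SVP in 92 pairs: at ωB97M-V/def2-TZVP the same member is lower in 81, the other in none, and the call is too close in 11; the pairs counted for the class include this pair.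

If a pair is a new one of this class, take the difference as it stands at B3LYP-D3(BJ)/def2-SVP and use that value at ωB97M-V/def2-TZVP: eight pairs out of ten stay within 1.4 kcal/mol; the lower member stays the lower in 81 of 92 pairs that can be ranked; a difference changes by 0.5 kcal/mol in the median, a reaction energy on its own shifts by 2.5 kcal/mol: at least twice as much; what is measured is the change of level, not the error of either level.

This pair: a change of 0.3 kcal/mol in the difference, within the 1.4 kcal/mol that covers eight pairs in ten; the ranking is the same both times: the ethyl member lies lower at B3LYP-D3(BJ)/def2-SVP and at ωB97M-V/def2-TZVP.

How often such an estimate holds was counted on some computed cases of the class; for further cases it may hold less often.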